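`CS[B:3](SC)[CH2:7][C:6](C)=[O:2]`

Two methylthio groups sit on the boron atom B3 and a methyl group sits on the carbonyl carbon C6 in the step drawn as `CS[B:3](SC)[CH2:7][C:6](C)=[O:2]>>CS[B:3](SC)[O:2][C:6](C)=[CH2:7]`. The step drawn here, read from left to right, is a 1,3-shift of boron from carbon to oxygen in an alpha-boryl ketone. The reactant has an acetone skeleton in which one methyl carbon, C7, carries boron in place of a hydrogen: C7 is a methylene carbon bonded to B3 and to C6, and it bears two hydrogens. C6 has three neighbours, namely C7, the methyl group and O2, which is joined to it by a double bond and has no other partner. B3 is three-coordinate, with two sulfur atoms and C7 around it, and each sulfur bears one methyl group. The reacting atoms form an open chain, B3, C7, C6, O2, with boron and oxygen at its two ends and no bond between them in the reactant. Reactant and product are isomers. No hydrogen changes its place, the methylthio groups and the methyl group on C6 keep their bonds, and formal charges appear on neither side. Along the chain, B3-O2 forms and B3-C7 breaks. In the same step C7-C6 rises to a double bond and C6-O2 drops to a single bond. In the product B3 bears O2 and the two sulfur atoms, O2 links B3 to C6, and C7 is the methylene end of a new carbon-carbon double bond at C6, which bears the methyl group and O2. Both barriers are electronic energies in the gas phase, counted from the reactant at its lowest located minimum, on geometries from B3LYP-D3(BJ)/def2-SVP. At B3LYP/def2-SVP this step's barrier is 27.0 kcal/mol, at B3LYP-D3(BJ)/def2-SVP 27.7 kcal/mol: a move by +0.7 kcal/mol. For that change the class's median is +0.9 kcal/mol over 41 steps computed alike; eight of ten lie between +0.1 kcal/mol and +1.4 kcal/mol; this step lies inside that span. For a next step of this class computed alike: add the class's median to the barrier at B3LYP/def2-SVP and allow for 0.8 kcal/mol: in eight of ten or more of these steps the sum lay that near the barrier at B3LYP-D3(BJ)/def2-SVP. For this step the sum is 27.9 kcal/mol and the barrier at B3LYP-D3(BJ)/def2-SVP 27.7 kcal/mol: 0.2 kcal/mol apart, within the allowance; with nothing added the two barriers lie 0.7 kcal/mol apart; this step is itself among the 41 steps counted.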